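Which bonds change in `N#C[C:5]#[N+:7][O-:4].O=C1C=C(Cl)C(=O)[CH:8]=[CH:2]1>>N#C[C:5]1=[N:7][O:4][C@@H:8]2C(=O)C(Cl)=CC(=O)[C@H:2]12`, and what barrier does the calculation give for this step? Two bonds have to be made, C5-C2 and O4-C8; the bonds that give up order are C5-N7, which drops to a double bond, and C2-C8, which drops to a single bond. The step drawn here, read from left to right, is a 1,3-dipolar cycloaddition of a nitrile oxide to an alkene.

The nitrile oxide `N#C[C:5]#[N+:7][O-:4]` brings three reacting atoms in a row. C5 carries the cyano group and is triple-bonded to N7, N7 bears the formal positive charge, and O4, singly bonded to N7, bears the formal negative charge. The alkene partner `O=C1C=C(Cl)C(=O)[CH:8]=[CH:2]1` is a chlorinated para-benzoquinone: a six-membered ring with two carbonyl groups and two carbon-carbon double bonds. The double bond that reacts is C2-C8, and the chlorine stands on the other one. C2 and C8 each carry one hydrogen, and each is bonded to a ring carbonyl carbon. The carbonyl carbon beside C8 is also bonded to the chlorine-bearing carbon, and the carbonyl carbon beside C2 to the hydrogen-bearing carbon of the other double bond.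

The product `N#C[C:5]1=[N:7][O:4][C@@H:8]2C(=O)C(Cl)=CC(=O)[C@H:2]12` has a new five-membered ring of C5, N7, O4, C8 and C2, fused to the six-membered ring at C2-C8. C5 now bears the cyano group, C2 and a double bond to N7; N7 and O4 carry no formal charge. C8 bears O4 and C2 bears C5, each keeping its hydrogen, and both are drawn as defined stereocentres.

Geometries from B3LYP-D3(BJ)/def2-SVP; on them electronic energies in the gas phase, barriers from the separated molecules. From B3LYP-D3(BJ)/def2-SVP to B3LYP-D3(BJ)/def2-TZVP this step's barrier goes from 9.4 kcal/mol to 11.9 kcal/mol: by +2.5 kcal/mol. In its class, 1,453 steps computed alike, the same change comes to +2.9 kcal/mol in the median and to between +2.1 kcal/mol and +4.0 kcal/mol in eight of ten: this step lies inside that span. A next step of this class computed alike: its barrier at B3LYP-D3(BJ)/def2-SVP plus the class's median, give or take 1.1 kcal/mol, is what to expect at B3LYP-D3(BJ)/def2-TZVP: it held in eight of ten or more of these steps. Tried on this step: 12.3 kcal/mol expected, 11.9 kcal/mol found at B3LYP-D3(BJ)/def2-TZVP: off by 0.4 kcal/mol, inside the allowance.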